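Start with what sits on the reacting atoms in `[CH2:6]=[NH+:1][CH2-:5].CC(C)C[CH:4]=[CH2:8]>>CC(C)C[C@H:4]1[CH2:5][NH:1][CH2:6][CH2:8]1`: an isobutyl group and one hydrogen on C4, two hydrogens each on C8, C5 and C6, and one hydrogen on N1.

As drawn, from left to right, this step is a 1,3-dipolar cycloaddition of an azomethine ylide to an alkene.

On the left, the azomethine ylide `[CH2:6]=[NH+:1][CH2-:5]` is a chain of three heavy atoms: C6 is double-bonded to N1, which carries the formal positive charge, and C5 carries the formal negative charge. Its partner `[CH2:8]=[CH:4]CC(C)C` is an alkene with its double bond between C4 and the terminal C8. On the right stands one neutral molecule, `CC(C)C[C@@H:4]1[CH2:8][CH2:6][NH:1][CH2:5]1`, a saturated ring of five atoms in the order C4, C5, N1, C6, C8. Two bonds are new: C6-C8 forms, and C5-C4 forms. C6-N1 drops to a single bond. C8-C4 drops to a single bond. In the product, C4 is drawn as a stereocentre.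

The comparison is of electronic energies in the gas phase; by reaction energy is meant the difference between the separate, relaxed molecules of the two sides; the geometries come from B3LYP-D3(BJ)/def2-SVP and stay the same at both levels. The reaction energy of this step is -68.9 kcal/mol at M06-2X/def2-TZVP, -72.0 kcal/mol at ωB97M-V/def2-TZVP: a shift of -3.1 kcal/mol. For this class (449 counted steps), the median shift is -4.5 kcal/mol and eight of ten fall between -5.3 kcal/mol and -3.6 kcal/mol; among those counted, this step lies over that span. Given a further step of the class, its reaction energy at M06-2X/def2-TZVP less 4.5 kcal/mol stands for the one at ωB97M-V/def2-TZVP, usually to within 0.9 kcal/mol (how far the span above reaches from its median); such a margin covers the move from one level to the other and says nothing of the error left at the second. For this step the rule yields -68.9 kcal/mol less 4.5 kcal/mol, that is -73.4 kcal/mol; at ωB97M-V/def2-TZVP the calculation gives -72.0 kcal/mol; the difference, 1.4 kcal/mol, is outside the margin.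

How often such an estimate holds was counted on some computed cases of the class; for further cases it may hold less often.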